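Exam question: for the step `C/[N:8]=[N+:1](\C)[N-:3]C(=O)C(F)(F)F.CCOC(=O)[C:6]#[CH:5]>>CCOC(=O)[C:6]1=[CH:5][N:8](C)[N:1](C)[N:3]1C(=O)C(F)(F)F`, follow the path from the reactant end to the product end and state how the bonds change, how high the barrier is and where the transition state lies.

At the reactant end the drawing shows two separate molecules. The azimine `C/[N:8]=[N+:1](\C)[N-:3]C(=O)C(F)(F)F` is an open chain of three nitrogens. N8 carries a methyl group and is doubly bonded to N1. N1 carries the second methyl group and the formal positive charge. N3, bonded to N1, carries the formal negative charge and the trifluoroacetyl group. The alkyne `[CH:5]#[C:6]C(=O)OCC` has a triple bond between C5 and C6: C5 carries the hydrogen and C6 carries the ethyl ester group.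

The step drawn here, read from left to right, is a 1,3-dipolar cycloaddition of an azimine to an alkyne.

Reading the two sides of the drawing against each other, two bonds form: N8-C5 and N3-C6. N8-N1 drops to a single bond, and C5-C6 is drawn as a double bond on the right. The formal charges are gone on the right. The product holds a five-membered ring. Going round it, one meets N8, N1, N3, C6 and C5. The ester group stays on C6, the hydrogen on C5 and the trifluoroacetyl group on N3. What the drawing leaves open is the energy along the path and the way N8-C5 and N3-C6 change.

The pairs to watch are N8 with C5 and N3 with C6. What follows is electronic energy at B3LYP-D3(BJ)/def2-SVP in the gas phase wherever nothing else is named, with each barrier counted from the complex of the two partners. Likewise, bond orders are Wiberg bond orders in the IAO basis and charges are IAO charges. 3% into the stretch of the path in which the bonds change, the electronic energy at B3LYP-D3(BJ)/def2-SVP in the gas phase stands at 7.7 kcal/mol above the complex of the two partners; N8-C5 is 2.45 Å long (bond order 0.09), N3-C6 is 2.68 Å long (0.05).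

Where does the transition state lie? The transition state lies at 38% of the stretch of the path in which the bonds change. Judged by how far the bond changes have come, the transition state is early.

How high is it? The calculation finds a 13.9 kcal/mol barrier in electronic energy above the complex of the two partners at B3LYP-D3(BJ)/def2-SVP in the gas phase. Beside it stands a 17.3 kcal/mol barrier in electronic energy above the complex of the two partners at ωB97M-V/def2-TZVP//B3LYP-D3(BJ)/def2-SVP in the gas phase.

How many stages does the path have? The path has a single stage.

Do N8-C5 and N3-C6 change together or one after the other? N8-C5 is half changed at 47% of the stretch of the path in which the bonds change, and N3-C6 is half changed at 62% of that stretch.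

Now look again at N8 with C5 and N3 with C6. 75% into the stretch of the path in which the bonds change, the electronic energy at B3LYP-D3(BJ)/def2-SVP in the gas phase stands at 9.2 kcal/mol below the complex of the two partners; N8-C5 is 1.49 Å long (bond order 1.00), N3-C6 is 1.90 Å long (0.66). At 75% of that stretch the path is not yet at its end: the energy there lies 48.8 kcal/mol above the minimum at the product end of the path. The step has a reaction energy in electronic energy between the minima at the two ends of the path at B3LYP-D3(BJ)/def2-SVP in the gas phase that comes to -58.0 kcal/mol.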